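I start with the drawing: `C[Si](C)(C)C[C@H:8]1[C:7](C)=[CH:9][S:4]1>>C[Si](C)(C)C/[CH:8]=[C:7](\C)[CH:9]=[S:4]`. I read the left side atom by atom. The ring has four atoms: S4, C8, C7 and C9. C8 carries one hydrogen and a trimethylsilylmethyl group. The silicon therefore stands outside the ring, one carbon away from C8. C7 carries a methyl group and is double-bonded to C9. C9 carries one hydrogen and is bonded to S4. Sulfur has two ring neighbours, C8 and C9.

The step drawn here, read from left to right, is a four-electron ring opening of a 2H-thiete.

Now the bookkeeping, from the right side of the drawing. One bond has to break: S4-C8. The ring opens there. S4-C9 rises to a double bond. C7-C8 rises to a double bond. C9-C7 drops to a single bond. The open chain ends at C9 with a carbon-sulfur double bond, and the silyl-bearing carbon chain now runs through the new alkene at C8.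

I take the breaking bond next. How long does it get at the saddle point? The calculation has S4-C8 at 1.90 Å at the reactant end of the path. Then comes S4-C8 at 2.46 Å at the transition state.

Length alone leaves me short, and I need a yardstick. Bond orders are Wiberg bond orders in the IAO basis and charges are IAO charges, at B3LYP-D3(BJ)/def2-SVP. How far has the breaking bond gone? S4-C8 has made 48% of its change in bond order at the transition state. I note a bond order of 0.56 for S4-C8. What of the bonds around the ring? I find a bond order of 1.29 for S4-C9, a bond order of 1.18 for C7-C8 and a bond order of 1.63 for C9-C7.

Where does this point lie between the two ends? The transition state is central. Is there any pause on the way? Along the path the bonds change in one stage.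

Which end of the breaking bond takes up electrons? I compare each atom across the path. I start with S4 with a charge of 0.07 e at the reactant end of the path and C8 with a charge of -0.12 e. Then come S4 with a charge of -0.15 e at the transition state and C8 with a charge of -0.01 e.

Now the height of the climb. Energies are given in free energy (harmonic, 1 M) at M06-2X/def2-TZVP//B3LYP-D3(BJ)/def2-SVP in the gas phase and a barrier is counted from the reactant at its lowest located minimum, unless something else is named. For this ring opening the calculation gives a 19.9 kcal/mol barrier at M06-2X/def2-TZVP//B3LYP-D3(BJ)/def2-SVP in the gas phase, in free energy (harmonic, 1 M), above the reactant at its lowest located minimum.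

Does a continuum medium shift that barrier? I try acetonitrile. At B3LYP-D3(BJ)/def2-SVP, in electronic energy, the SMD (solvation model based on density) continuum model of acetonitrile in place of the gas phase lowers the barrier, counted from the reactant at its lowest located minimum, by 1.5 kcal/mol. I try toluene. At B3LYP-D3(BJ)/def2-SVP, in electronic energy, the SMD (solvation model based on density) continuum model of toluene in place of the gas phase moves the barrier, counted from the reactant at its lowest located minimum, by 0.7 kcal/mol: the two values count as about the same.

Where does the step end? The open chain comes out with a reaction energy of -9.7 kcal/mol at M06-2X/def2-TZVP//B3LYP-D3(BJ)/def2-SVP in the gas phase, in free energy (harmonic, 1 M), between the reactant and the product, each at its lowest located minimum.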